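`CC[C:2]#[N+:4][O-:7].C[C:6]#[C:8]Br`

Notes to self on one step, to rebuild later from the drawing alone.

Groups first. An ethyl group sits on C2, and C2 is triple-bonded to N4. N4 carries the positive formal charge and is joined to O7, which carries the negative one. In the other partner a methyl group sits on C6 and a bromine atom sits on C8, and C6 and C8 share the triple bond. So each carbon of the alkyne has one substituent, and its two ends differ: methyl at one, bromine at the other.

The reaction as drawn: `CC[C:2]#[N+:4][O-:7].C[C:6]#[C:8]Br>>CC[c:2]1[n:4][o:7][c:8](Br)[c:6]1C`.

The step drawn here, read from left to right, is a 1,3-dipolar cycloaddition of a nitrile oxide to an alkyne.

Reading across the arrow, C2 gets joined to C6, the carbon with the methyl group, and O7 gets joined to C8, the carbon with the bromine. Two bonds form, C2-C6 and O7-C8. The product ring has five atoms, in the order C2, N4, O7, C8, C6, with the ethyl group still on C2, the bromine still on C8 and the methyl group still on C6. Every atom of both partners is kept in the product. Energies and distances along the way are what the drawing leaves open.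

For the energies, unless the sentence names something else, read every energy as electronic energy at B3LYP-D3(BJ)/def2-SVP in the gas phase and every barrier as measured from the complex of the two partners. For the bonds, by bond order is meant the Wiberg bond order in the IAO basis, by charge the IAO charge.

Now the path. The pairs to watch are C2 with C6 and O7 with C8. At 2% of the stretch of the path in which the bonds change, the electronic energy at B3LYP-D3(BJ)/def2-SVP in the gas phase is 13.4 kcal/mol above the complex of the two partners, with C2-C6 at 2.54 Å (bond order 0.07), O7-C8 at 2.55 Å (0.06).

Where does the transition state lie? The transition state is reached at 24% of the stretch of the path in which the bonds change.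

How high does it stand? The climb comes out as an 18.1 kcal/mol barrier in electronic energy above the complex of the two partners at B3LYP-D3(BJ)/def2-SVP in the gas phase. Beside it stands a 21.1 kcal/mol barrier in electronic energy above the complex of the two partners at ωB97M-V/def2-TZVP//B3LYP-D3(BJ)/def2-SVP in the gas phase.

How far have the two forming bonds come there? At the transition state the two forming bonds stand, on average, at 19% of their change in bond order; under 40% counts as early and over 60% as late, so it is early; the per cent of the stretch measures something else, the place on the way.

Along the path the bonds change in one stage.

Back now to the same two pairs, C2 with C6 and O7 with C8. At 97% of the stretch of the path in which the bonds change, the electronic energy at B3LYP-D3(BJ)/def2-SVP in the gas phase is 61.0 kcal/mol below the complex of the two partners, with C2-C6 at 1.51 Å (bond order 1.14), O7-C8 at 1.47 Å (1.03). The path goes on beyond the point at 97% of that stretch: the energy there is still 16.7 kcal/mol above the minimum at the product end of the path. The calculation closes the step with a -77.7 kcal/mol reaction energy in electronic energy between the minima at the two ends of the path at B3LYP-D3(BJ)/def2-SVP in the gas phase.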